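On seeing the structures, the forecaster thought of a fragmentation that happens in a single event. The reactant `[CH2:6]=[N:7][CH:9](N)[C:3](=C)C` carries on C9 an amino group, an isopropenyl group attached through C3, and the imine nitrogen N7, which is doubly bonded to the methylene carbon C6. The labelled reaction is `C=[C:3](C)[CH:9](N)[N:7]=[CH2:6]>>N[CH:9]=[N+:7]=[CH-:6].C=[CH:3]C`. Read off the drawing, C9-C3 breaks, C6-H6 breaks and C3-H6 forms, so that propene, `C=[CH:3]C`, leaves and `[CH-:6]=[N+:7]=[CH:9]N` remains, drawn with a positive formal charge on N7 and a negative one on C6. The atoms H6, C6, N7, C9 and C3 make up a ring of five.

The forecaster reasoned that a ring of five atoms would be too small to let the hydrogen travel on a straight line between the carbon that gives it up and the carbon that takes it. It reasoned that the hydrogen would have to reach the substituted inner carbon of the alkene along a bent approach. Both features were expected to make the transition state costly, and the forecaster concluded that the barrier should be raised by them. The forecaster judged that the nitrogen fragment, with its separated formal charges, should be expensive to make from a neutral molecule. From this the forecaster inferred that the transition state would look like the products. The hydrogen was therefore expected to sit close to C3, and the forecaster pictured the old bond to C6 as stretched by a greater amount than the new one.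

The geometry comes first. In the starting molecule the calculation gives a C6-H6 distance of 1.11 Å at the reactant end of the path and a C9-C3 distance of 1.53 Å. The saddle point found by the calculation has C3-H6 at 1.28 Å and C6-H6 at 1.51 Å and C9-C3 at 2.16 Å at the transition state, with a single imaginary frequency of 920i cm-1. The motion along that mode can be divided among the three bonds: of the stretching of the three forming and breaking bonds in the imaginary mode, C3-H6 makes up 47%, and of the stretching of the three forming and breaking bonds in the imaginary mode, C6-H6 makes up 48%. The remaining part belongs to the carbon-carbon bond: of the stretching of the three forming and breaking bonds in the imaginary mode, C9-C3 makes up 4%.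

How far has each bond changed at this point? Here by bond order is meant the Wiberg bond order in the IAO basis, by charge the IAO charge, at B3LYP-D3(BJ)/def2-SVP. The calculation gives C3-H6 with a bond order of 0.57 at the transition state and C9-C3 with a bond order of 0.36. For the two bonds that break, the bond order of C6-H6 at the transition state, 0.37, and that of C9-C3, 0.36, are about the same. The bond between C9 and N7 takes part as well, and the calculation gives C9-N7 with a bond order of 1.25 at the transition state. Over the whole set, the three forming and breaking bonds have made 62% of their change in bond order on average, and the calculation gives a synchronicity of 0.99 at the transition state. As for the course of the reaction, the path runs in one stage. The charges at the two carbon ends of the hydrogen transfer are, by the calculation, C6 with a charge of -0.17 e at the transition state and C3 with a charge of -0.13 e.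

The energy is the remaining question, and what follows is electronic energy at M06-2X/def2-TZVP on geometries from B3LYP-D3(BJ)/def2-SVP in the gas phase wherever nothing else is named, with each barrier counted from the minimum at the reactant end of the path. The calculation gives a barrier of 74.0 kcal/mol in electronic energy above the minimum at the reactant end of the path at M06-2X/def2-TZVP//B3LYP-D3(BJ)/def2-SVP in the gas phase. For the step as a whole it gives a reaction energy of 46.2 kcal/mol in electronic energy between the minima at the two ends of the path at M06-2X/def2-TZVP//B3LYP-D3(BJ)/def2-SVP in the gas phase.

The verdicts can now be taken item by item. On the height of the barrier: the blind forecast of 61.0 kcal/mol for the barrier in electronic energy above the minimum at the reactant end of the path at M06-2X/def2-TZVP//B3LYP-D3(BJ)/def2-SVP in the gas phase came out 13.0 kcal/mol too low. On the position of the saddle point along the path: the blind forecast that the transition state would be late holds: the saddle point is late. On the new bond to hydrogen: the blind forecast of 1.30 Å for C3-H6 at the transition state came out 0.02 Å too long, which counts as a hit. On the old bond to hydrogen: the forecast of 1.50 Å for C6-H6 came out 0.01 Å too short, which counts as a hit.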